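The bonds to be made and broken can be read from the drawing: in `O=[N+]([O-])/[C:6]([CH3:7])=[CH:3]/[CH:2]=[O:8]>>O=[N+]([O-])[C:6](=[CH2:7])/[CH:3]=[CH:2]\[OH:8]`, H7-C7 breaks and H7-O8 forms. C7 is the methyl carbon on C6, and C6 also bears the nitro group. C6 is joined by a double bond to C3, C3 is bonded to C2, and C2 carries O8 as its carbonyl oxygen. The rest of the chain is redrawn in the same step: C7-C6 rises to a double bond, C6-C3 drops to a single bond, C3-C2 rises to a double bond and C2-O8 drops to a single bond. The step drawn here, read from left to right, is a [1,5] sigmatropic shift of hydrogen from a methyl group, cis to the carbonyl group, to the oxygen of an enone or enal, giving a dienol.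

How high is the saddle point between the two ends? Which number does it carry as each kind of energy is taken in turn? From which minimum is it counted?

One convention governs the figures that open the account: unless something else is named, an energy here is an electronic energy at ωB97M-V/def2-TZVP on geometries from B3LYP-D3(BJ)/def2-SVP in the gas phase and a barrier is counted from the reactant at its lowest located minimum. On that footing, the calculation places the saddle point at a 31.0 kcal/mol barrier at ωB97M-V/def2-TZVP//B3LYP-D3(BJ)/def2-SVP in the gas phase, in electronic energy, above the reactant at its lowest located minimum.

Vibrations enter the count next. The same saddle point then carries a 28.4 kcal/mol barrier at ωB97M-V/def2-TZVP//B3LYP-D3(BJ)/def2-SVP in the gas phase, in electronic energy with zero-point energy, above the reactant at its lowest located minimum. Going from electronic energy to electronic energy with zero-point energy at B3LYP-D3(BJ)/def2-SVP in the gas phase lowers the barrier, counted from the reactant at its lowest located minimum, by 2.6 kcal/mol. The following rung of the ladder brings a 27.6 kcal/mol barrier at ωB97M-V/def2-TZVP//B3LYP-D3(BJ)/def2-SVP in the gas phase, in enthalpy, above the reactant at its lowest located minimum. Going from electronic energy to enthalpy at B3LYP-D3(BJ)/def2-SVP in the gas phase lowers the barrier, counted from the reactant at its lowest located minimum, by 3.4 kcal/mol. One rung on stands a 29.4 kcal/mol barrier at ωB97M-V/def2-TZVP//B3LYP-D3(BJ)/def2-SVP in the gas phase, in free energy (harmonic, 1 atm), above the reactant at its lowest located minimum. Going from electronic energy to free energy (harmonic, 1 atm) at B3LYP-D3(BJ)/def2-SVP in the gas phase lowers the barrier, counted from the reactant at its lowest located minimum, by 1.6 kcal/mol.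

The remaining choices concern the soft vibrations and the standard state. The treatment of low modes after Grimme gives each vibration an entropy between that of a harmonic oscillator and that of a free rotor, closer to the rotor the softer the vibration, while zero-point energy and enthalpy stay harmonic. Applied to this saddle point, it yields a 29.3 kcal/mol barrier at ωB97M-V/def2-TZVP//B3LYP-D3(BJ)/def2-SVP in the gas phase, in free energy (low modes after Grimme, 1 atm), above the reactant at its lowest located minimum. A change of standard state applied to the harmonic treatment yields a 29.4 kcal/mol barrier at ωB97M-V/def2-TZVP//B3LYP-D3(BJ)/def2-SVP in the gas phase, in free energy (harmonic, 1 M), above the reactant at its lowest located minimum. Both choices applied at once yield a 29.3 kcal/mol barrier at ωB97M-V/def2-TZVP//B3LYP-D3(BJ)/def2-SVP in the gas phase, in free energy (low modes after Grimme, 1 M), above the reactant at its lowest located minimum.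

The starting point is the last matter to settle. All the figures so far count from the reactant at its lowest located minimum, and the path has a minimum of its own at its reactant end. Here the calculation has a 30.9 kcal/mol barrier at ωB97M-V/def2-TZVP//B3LYP-D3(BJ)/def2-SVP in the gas phase, in electronic energy, above the minimum at the reactant end of the path.

Where does the step lead? The step ends with a reaction energy of 7.8 kcal/mol at ωB97M-V/def2-TZVP//B3LYP-D3(BJ)/def2-SVP in the gas phase, in electronic energy, between the minima at the two ends of the path. A second figure is a reaction energy of 9.2 kcal/mol at B3LYP-D3(BJ)/def2-SVP in the gas phase, in electronic energy, between the minima at the two ends of the path.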